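What happens to the bonds in `C(CNc1c2c(cc(cc2)Cl)ncc1)NCc1n(C2CC2)[c:9]c(OC[CH:6]=[CH2:1])c(c1)=O>>C(CNc1c2c(cc(cc2)Cl)ncc1)NCc1n([c:9]2c(c(=O)c1)OC[C@@H:6]2[CH2:1])C1CC1`?

One bond forms, C6-C9, and C1-C6 becomes a single bond. As drawn, no bond breaks. Now look at the atoms involved. C9 is the radical carbon of the ring. Its neighbours are the ring nitrogen, which carries the cyclopropyl group, and the ring carbon that carries the allyl ether oxygen. That second carbon is itself bonded to the carbonyl carbon of the ring. C6 is the inner carbon of the allyl double bond and C1 is its terminal methylene. The long amine side chain stands on the other ring carbon next to the nitrogen. The product has a new five-membered ring that contains the ether oxygen, and C1 sits outside it as a methylene radical.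

The drawing shows a five-membered ring closure by an aryl radical onto an allyl group.

Two questions come up at the transition state. How close are C6 and C9 there, and what has become of the double bond between C1 and C6? The calculation gives C6-C9 measuring 2.32 Å in the transition state and a C1-C6 distance of 1.35 Å at the saddle. Beside these stand a C1-C6 distance of 1.32 Å in the path's first minimum and a C1-C6 distance of 1.48 Å at the product end of the path. The new ring bond shows a C6-C9 distance of 1.52 Å at the path's product end.

How high does the barrier lie, and where does the step come out?

The source of both geometries and energies is the neural network potential OrbMol v2. Gas-phase free energy (Grimme's treatment of low modes, 298 K, 1 atm) is meant, measured from the path's first minimum. The reactant faces a 3.7 kcal/mol barrier. For the step as a whole there is a -29.1 kcal/mol reaction energy from one end of the path to the other. The path began from a single initial conformer. The potential stands in for ωB97M-V/def2-TZVPD.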